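The forecaster thought of carbene chemistry straight away: a singlet carbene pushing into a saturated carbon-hydrogen bond. Partner A is `[CH-:6]=[NH2+:1]`, which bears N1 and C6, and partner B is `C[CH2:9]C(C)OC`, which bears H9 and C9. On the drawing, C6 carries a formal negative charge and N1 a formal positive one. C9 holds a methyl group, the hydrogen H9 and a carbon that bears the methoxy group. Two bonds form, C6-H9 and C9-C6, and C9-H9 breaks. C6-N1 drops to a single bond. In the product, C6 carries the amino group and is joined to C9.

The forecaster pictured the empty orbital on C6 engaging the electron pair of the C9-H9 bond. H9 should then start across to C6, while the C9-C6 bond should stay long. The carbon-carbon bond should close once the hydrogen was largely across.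

The forecaster judged that the amino group would work against the step. It reasoned that donation from nitrogen would make C6 a weaker electrophile and that the approach to the alkane bond would be harder than for a bare carbene. The barrier should therefore be higher than for a reactive carbene. The forecaster expected the plain alkyl hydrogen on C9 to add a further cost.

For the geometry, the forecaster expected C6-H9 to be clearly stretched at the transition state and C9-C6 to stay long. The forecaster argued that H9 would be partway across at that point and that the C9-C6 bond would have begun to form only slightly. It assumed a strongly exothermic reaction. It concluded that the transition state would be central.

Now to the calculation, and to the cost of the step. Barriers are counted from the separated molecules; unless something else is named they are given in electronic energy, in the gas phase, at ωB97M-V/def2-TZVP//B3LYP-D3(BJ)/def2-SVP. A first figure for the climb is a barrier of 19.3 kcal/mol in electronic energy above the separated molecules at B3LYP-D3(BJ)/def2-SVP in the gas phase. Split by partner, the 3.6 kcal/mol of electronic energy to distort partner A, the 38.5 kcal/mol of electronic energy to distort partner B and the electronic interaction energy of -22.8 kcal/mol between them add up to the barrier of 19.3 kcal/mol in electronic energy above the separated molecules at B3LYP-D3(BJ)/def2-SVP in the gas phase. The second figure for the climb is a barrier of 29.5 kcal/mol in electronic energy above the separated molecules at ωB97M-V/def2-TZVP//B3LYP-D3(BJ)/def2-SVP in the gas phase. The blind forecast of 32.0 kcal/mol for the barrier in electronic energy above the separated molecules at ωB97M-V/def2-TZVP//B3LYP-D3(BJ)/def2-SVP in the gas phase was 2.5 kcal/mol too high.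

Next comes the geometry of the saddle point, starting with the bond that H9 is making. The optimised structure has C6-H9 at 1.19 Å at the transition state. The forecast of 1.35 Å for C6-H9 was 0.16 Å too long. For comparison, the finished bond has C6-H9 at 1.10 Å at the product end of the path.

The carbon-carbon contact comes next, and the structure shows C9-C6 at 2.42 Å at the transition state. The forecast of 2.35 Å for C9-C6 was 0.07 Å too short, which counts as a hit. The finished bond in the product has C9-C6 at 1.55 Å at the product end of the path. The bond that breaks starts with C9-H9 at 1.10 Å at the reactant end of the path and then stands with C9-H9 at 1.53 Å at the transition state.

A chemist also wants to know what the orbitals and electrons are doing. Partner A brings the HOMO of partner A at -5.4 eV at B3LYP-D3(BJ)/def2-SVP and the LUMO of partner A at -0.3 eV at B3LYP-D3(BJ)/def2-SVP. Partner B brings the HOMO of partner B at -6.8 eV at B3LYP-D3(BJ)/def2-SVP and the LUMO of partner B at 1.4 eV at B3LYP-D3(BJ)/def2-SVP. The gap from the HOMO of partner B to the LUMO of partner A at B3LYP-D3(BJ)/def2-SVP, 6.5 eV, is smaller than the gap from the HOMO of partner A to the LUMO of partner B at B3LYP-D3(BJ)/def2-SVP, 6.9 eV.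

Distances tell only part of the story, so the bonding comes next. By bond order is meant the Wiberg bond order in the IAO basis, by charge the IAO charge, at B3LYP-D3(BJ)/def2-SVP. On the movement of electrons between the partners, partner B has given up 0.03 e of charge at the transition state, and partner A has taken up 0.03 e of charge at the transition state. The saddle point carries a C6-H9 bond order of 0.68 at the transition state, a C9-C6 bond order of 0.49 and a C9-H9 bond order of 0.26. The double bond of partner A also appears here, with a C6-N1 bond order of 1.37.

How far has each bond come? C6-H9 stands at 71% of its change in bond order, C9-C6 stands at 49% of its change in bond order, and C9-H9 stands at 72% of its change in bond order. The calculation also gives a synchronicity of 0.88 at the transition state, and the path has a single stage. On average the three forming and breaking bonds stand at 64% of their change in bond order at the transition state. The blind forecast that the transition state would be central does not hold: the transition state is late.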